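Let me read what is drawn: `c1ccc([CH:5]=[N+:8]=[N-:6])cc1.CCOC[C:4]#[CH:1]>>CCOC[C:4]1=[CH:1][C@H:5](c2ccccc2)[N:8]=[N:6]1`.

I begin at C5. It carries a phenyl ring and one hydrogen, and it is bonded to N8, the middle nitrogen of the diazo group. N8 bears the formal plus charge, and N6, the terminal nitrogen, bears the formal minus charge. On the alkyne, C1 is the end that holds a hydrogen. C4 is the inner alkyne carbon, and it holds a methylene group. That methylene leads through an oxygen to an ethyl group. So the ether oxygen stands two bonds from C4.

Now the product. C5-C1 forms, and N6-C4 forms. So the phenyl-bearing carbon meets the hydrogen-bearing alkyne end, and the terminal nitrogen meets the alkyne carbon with the side chain. Two bonds form and none is drawn as breaking. C5, C1, C4, N6 and N8 make up a five-membered ring as drawn in the product. C5-N8 drops to a single bond. C1-C4 is drawn triple in the alkyne and double in the ring. C5 keeps its phenyl ring and its hydrogen and becomes a stereocentre as drawn. C1 keeps its hydrogen.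

As drawn, from left to right, this step is a 1,3-dipolar cycloaddition of a diazo compound to an alkyne.

Two things stay open for me: where the transition state lies and how high it stands.

I fix my terms now. Energies are given in electronic energy at B3LYP-D3(BJ)/def2-SVP in the gas phase and a barrier is counted from the complex of the two partners, unless something else is named. By bond order is meant the Wiberg bond order in the IAO basis, by charge the IAO charge.

I look at C5-C1 and N6-C4 on the climb. At 26% of the stretch of the path in which the bonds change, the electronic energy at B3LYP-D3(BJ)/def2-SVP in the gas phase is 17.1 kcal/mol above the complex of the two partners, with C5-C1 at 2.28 Å (bond order 0.24), N6-C4 at 2.37 Å (0.19).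

Where does the transition state lie? The transition state comes at 31% of the stretch of the path in which the bonds change.

How high does it stand? The calculation gives a barrier that comes to 17.6 kcal/mol above the complex of the two partners, in electronic energy at B3LYP-D3(BJ)/def2-SVP in the gas phase, and beside it stands a barrier that comes to 19.3 kcal/mol above the complex of the two partners, in electronic energy at ωB97M-V/def2-TZVP//B3LYP-D3(BJ)/def2-SVP in the gas phase.

How far have the two forming bonds come there? At the transition state the two forming bonds stand, on average, at 27% of their change in bond order; under 40% counts as early and over 60% as late, so it is early; the per cent of the stretch measures something else, the place on the way.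

The path runs in one stage.

I turn to C5-C1 and N6-C4 once more, past the transition state. At 96% of the stretch of the path in which the bonds change, the electronic energy at B3LYP-D3(BJ)/def2-SVP in the gas phase is 30.6 kcal/mol below the complex of the two partners, with C5-C1 at 1.54 Å (bond order 0.98), N6-C4 at 1.58 Å (0.96).

The path goes on beyond the point at 96% of that stretch: the energy there is still 13.6 kcal/mol above the minimum at the product end of the path. The step carries a reaction energy of -44.2 kcal/mol between the minima at the two ends of the path, in electronic energy at B3LYP-D3(BJ)/def2-SVP in the gas phase.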